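The step as drawn is `C/[N+:2]([CH2-:6])=[CH:1]\C#N.CS[C:8]#[CH:5]>>CS[C:8]1=[CH:5][C@H:1](C#N)[N:2](C)[CH2:6]1`. As drawn, from left to right, this step is a 1,3-dipolar cycloaddition of an azomethine ylide to an alkyne.

In the ylide, C1 bears one hydrogen and a cyano group, and C6 is a methylene end with a formal negative charge. Between these two carbons stands N2, which carries a methyl group and the formal positive charge and is joined to C1 by a double bond. In the alkyne, C8 bears a methylsulfanyl group, and C5 is the terminal carbon with one hydrogen. The product is a neutral five-membered ring with the atoms C1, C5, C8, C6 and N2 in that sequence. Two bonds form: C1-C5 joins the cyano-bearing carbon to the terminal alkyne carbon, and C6-C8 joins the methylene end to the carbon that bears sulfur. C5-C8, a triple bond in the alkyne, is a ring double bond in the product. The carbon-nitrogen double bond of the ylide is gone, with a single bond in its place. In the product, C1 is bonded to hydrogen, the cyano group, N2 and C5, and it is a stereocentre drawn with one defined configuration.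

Both levels are run on one set of geometries, from B3LYP-D3(BJ)/def2-SVP; the energies are electronic, in the gas phase; by reaction energy is meant the difference between the separate, relaxed molecules of the two sides. From B3LYP-D3(BJ)/def2-SVP to ωB97M-V/def2-TZVP this step's reaction energy goes from -73.5 kcal/mol to -77.6 kcal/mol, a shift of -4.1 kcal/mol. Within the class, over 482 counted steps, the median shift is -3.8 kcal/mol and eight of ten fall between -5.5 kcal/mol and -1.4 kcal/mol; this step is among those counted and lies inside that span. Given a further step of the class, the estimate of the reaction energy at ωB97M-V/def2-TZVP is the value at B3LYP-D3(BJ)/def2-SVP less 3.8 kcal/mol, give or take 2.4 kcal/mol, that span's farthest reach from its median; it is the shift's spread that the margin measures: how near either level comes to the true value is another matter. Applied to this step, the rule turns -73.5 kcal/mol into -77.3 kcal/mol (less 3.8 kcal/mol), against -77.6 kcal/mol at ωB97M-V/def2-TZVP, a gap of 0.3 kcal/mol, inside the margin.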